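How high is the barrier in this ring closure? Turn first to the drawing, which gives you the whole step: `[Au+:1]<-1(<-[C:2](#[C:7]1c1c(c(c(F)cc1)-c1oc(C)n[n:6]1)[NH2:5])C)<-[P:3](C1CCCCC1)(c1c(-c2c(OC)cccc2OC)cccc1)C1CCCCC1>>[Au:1](<-[P:3](c1ccccc1-c1c(OC)cccc1OC)(C1CCCCC1)C1CCCCC1)[C:7]1=[C:2](C)[NH2+:5]c2c1ccc(F)c2-c1oc(n[n:6]1)C`. By the drawing, C2-N5 forms, and Au1-C2 breaks. What happens here is the attack of an ortho heteroatom on an aryl alkyne bound to gold. What sits on the metal? The ligands of Au1 at the start include a dimethoxybiphenylyl dicyclohexylphosphine, and Au1 also holds the alkyne C7-C2 side-on. Now read the arene: the ring carbon bonded to C7 has N5 on the next ring atom, and N5 carries H5. Further round the ring come a methyl oxadiazole, which holds N6, and then a fluorine, while C2 carries a methyl. The neural network potential OrbMol v2 yielded the energies and coordinates. The whole holds one positive charge, and no counterion was included.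

The forecaster was given the structures, the type of step, the method and a remark on the start, and no number. The forecaster read the gold as a cationic centre, somewhat softened by a strongly donating phosphine, with the alkyne still clearly activated, and held that the ligand's bulk stayed out of the way, the attack coming anti to the metal. The forecaster judged N5 a weak nucleophile, its lone pair shared with a ring that also bore an electron-poor oxadiazole and a fluorine, and supposed that the hydrogen on N5 had to give up part of a contact with the neighbouring oxadiazole nitrogen. The forecaster also judged the endo closure awkward, for the alkyne had to bend before N5 could reach C2, and the methyl on C2 got in the way a little; from all this it reasoned toward a moderate barrier. The product gained a strong gold-vinyl bond and a new carbon-nitrogen bond, but the charge landed on an ammonium-like N5 that had lost its conjugation, and with no base to take a proton in the gas phase the forecaster called the step slightly uphill. From a mildly uphill step the forecaster reasoned to a somewhat late saddle, with gold slipping toward C7 as the attack went on and stretching Au1-C2.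

Now, what did the calculation find? OrbMol v2 approximates ωB97M-V/def2-TZVPD; a small network taught at that level on similar steps corrected the electronic energies. Zero-point energy is left out of the electronic energies. The zero is the first minimum, in gas-phase electronic energy. You face a 16.2 kcal/mol barrier. The barrier rests on one starting conformer. The second minimum sits 6.0 kcal/mol below the first. The earlier and later steps of the cycle were not computed.

How does the ring close? C2-N5 is 2.25 Å at the top of the barrier and 1.51 Å in the final form. Au1-C2 is 2.28 Å in the starting form, 2.77 Å at the top of the barrier and 3.08 Å in the final form. Where does the gold settle? Au1-C7 is 2.28 Å in the starting form, 2.11 Å at the top of the barrier and 2.06 Å in the final form. In the starting form the angle Au1-C7-C2 is 75°, at the top of the barrier 108°, in the final form 128°. And the alkyne? C7-C2 is 1.23 Å in the starting form, 1.26 Å at the top of the barrier and 1.34 Å in the final form. What of the phosphine? Au1-P3 is 2.30 Å in the starting form, 2.31 Å at the top of the barrier and 2.32 Å in the final form. At the top of the barrier the angle P3-Au1-C7 is 175°, in the final form 177°. And the contact that worried the forecaster? H5···N6 goes from 1.9 Å through 2.0 Å at the top of the barrier to 2.5 Å.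

How did the forecast fare? The guess for the barrier, 14.0 kcal/mol, was 2.2 kcal/mol too low. The forecast of 4.0 kcal/mol for the end minus the start was 10.0 kcal/mol too high. On C2-N5 at the saddle point the forecaster named 1.95 Å, which is 0.30 Å too short. The guess of 2.70 Å for Au1-C2 at the saddle point ended up 0.07 Å too short.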